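`C[C:3](c1c(F)c(F)c(F)c(F)c1F)=[CH2:5].C[C:8](=[O:2])[O:9][OH:10]>>C[C@:3]1(c2c(F)c(F)c(F)c(F)c2F)[CH2:5][O:10]1.C[C:8]([OH:2])=[O:9]`

`COC(OC)[C:3](C)=[CH2:5].C[C:8](=[O:2])[O:9][OH:10]>>COC(OC)[C@:3]1(C)[CH2:5][O:10]1.C[C:8]([OH:2])=[O:9]`

The pair shown is made of two reactions of a single class: from left to right as drawn, an epoxidation of an alkene by a peracid (the Prilezhaev reaction) each time.

The single change between the two drawn reactions is the group on C3: a pentafluorophenyl ring in the pentafluorophenyl member, a dimethoxymethyl group in the dimethoxymethyl member. The left-hand side of each reaction holds two molecules: an alkene with a double bond between C3 and the methylene carbon C5, and the peracid, a chain in which C8 is double-bonded to O2 and single-bonded to O9, O9 is bonded to O10, and O10 carries H10. The right-hand side also holds two molecules, an epoxide and acetic acid. The epoxide is a three-membered ring. Its ring atoms are C3, C5 and O10. In both members, C5-O10, C3-O10 and H10-O2 are new bonds, while O10-H10 and O10-O9 break. C5-C3 drops to a single bond, C8-O2 drops to a single bond, and O9-C8 rises to a double bond. The varied group stands directly on C3, an atom whose bonds change, on both sides: on an alkene carbon at the left, on an epoxide ring carbon at the right. In the pentafluorophenyl member a ring carbon is the point of attachment, and the five fluorine atoms lie further off. In the dimethoxymethyl member the attached carbon bears two methoxy groups, which lie further off as well.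

One definition serves both members: right-hand side less left-hand side, taken between the separate, relaxed molecules of the two sides; reaction energies are ranked with their signs, the more negative being the lower, and not ranked at 1.0 kcal/mol or less apart; the four numbers rest on the structures optimised at B3LYP-D3(BJ)/def2-SVP; only the level changes; the reaction energies stay electronic and in the gas phase.

Taken at B3LYP/def2-SVP, the reaction energy is -47.7 kcal/mol in the pentafluorophenyl member's case and -49.8 kcal/mol in the dimethoxymethyl member's: the dimethoxymethyl member is lower in reaction energy by 2.1 kcal/mol.

The pentafluorophenyl member has a reaction energy of -47.7 kcal/mol at B3LYP-D3(BJ)/def2-SVP, the dimethoxymethyl member one of -49.3 kcal/mol: a difference of 1.6 kcal/mol, and the dimethoxymethyl member lies lower.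

The dimethoxymethyl member's reaction energy less the pentafluorophenyl member's equals the energy of an exchange on paper, in which the dimethoxymethyl member's reaction runs forwards and the pentafluorophenyl member's backwards.

The shifts from B3LYP/def2-SVP to B3LYP-D3(BJ)/def2-SVP are 0.0 kcal/mol (the pentafluorophenyl member) and +0.5 kcal/mol (the dimethoxymethyl member); the difference was -2.1 kcal/mol and becomes -1.6 kcal/mol: a change of 0.5 kcal/mol.

In this class, where 570 pairs of 412 reactions are counted, signs aside, the median is 0.1 kcal/mol for a reaction energy's shift and 0.1 kcal/mol for a difference's change, and 0.2 kcal/mol bounds the change in eight pairs out of ten; for the 315 pairs that can be ranked at B3LYP/def2-SVP, the ranking at B3LYP-D3(BJ)/def2-SVP is the same in 309, reversed in none and too close to call in 6; that count includes this pair.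

Looking ahead to the next pair of this class, no correction is applied: the difference at B3LYP/def2-SVP is taken over at B3LYP-D3(BJ)/def2-SVP, and eight times out of ten that misses by 0.2 kcal/mol or less; of the 315 ranked pairs the ranking survives in 309; here the difference is no steadier than a single reaction energy, whose median shift is 0.1 kcal/mol against 0.1 kcal/mol; the 0.2 kcal/mol reflects how the differences scatter, not how accurate either level is.

The rule, applied to this pair, misses by 0.5 kcal/mol, outside the 0.2 kcal/mol allowed; the ranking is the same both times: the dimethoxymethyl member lies lower at B3LYP/def2-SVP and at B3LYP-D3(BJ)/def2-SVP.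

How often such an estimate holds was counted on some computed cases of the class; for further cases it may hold less often.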